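Let us put both reactions on the board. Here is the 4-fluorophenyl member, `Fc1ccc(/[CH:8]=[CH:6]/[CH:3]=[CH2:9])cc1.N#C[C:7]#[CH:5]>>N#C[C:7]1=[CH:5][C@H:8](c2ccc(F)cc2)[CH:6]=[CH:3][CH2:9]1`, and here is the trimethylsilyl member, `C[Si](C)(C)/[CH:8]=[CH:6]/[CH:3]=[CH2:9].N#C[C:7]#[CH:5]>>C[Si](C)(C)[C@H:8]1[CH:6]=[CH:3][CH2:9][C:7](C#N)=[CH:5]1`. We read the same skeleton in both. The alkyne brings C5, which carries a hydrogen, and C7, which carries the cyano group. The diene runs C8, C6, C3, C9, and C9 is a bare methylene end. C9-C7 forms and C8-C5 forms, and a six-membered ring closes. C3-C6 rises to a double bond, while C9-C3 and C6-C8 drop to single bonds and C5-C7 drops from a triple to a double bond. The one change sits on C8, an atom that gains a bond: the 4-fluorophenyl group of one member stands where the other has its trimethylsilyl group.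

The forecaster reasoned that the cyano group would leave the alkyne short of electrons. It reasoned that the barrier would depend on how well the diene pushes electrons into the alkyne, and that it would depend on how much the group on C8 gets in the way. The forecaster thought the flat ring would spread out the positive charge building around C8. The forecaster judged that this ring would turn edge-on to the alkyne and obstruct it very little. The trimethylsilyl group was thought to give little help through the pi system. The forecaster expected its three methyl groups to repel the approaching alkyne. The forecaster concluded that the 4-fluorophenyl diene would have the lower barrier, and it guessed a figure for the gap between the two.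

What follows is electronic energy at ωB97M-V/def2-TZVP on geometries from B3LYP-D3(BJ)/def2-SVP in the gas phase, with each barrier counted from the separated molecules, wherever nothing else is named. Concerning the order of the two members, the blind forecast that the 4-fluorophenyl member would have the lower barrier holds: the barrier in electronic energy above the separated molecules at ωB97M-V/def2-TZVP//B3LYP-D3(BJ)/def2-SVP in the gas phase for the 4-fluorophenyl member, 18.6 kcal/mol, is lower than that for the trimethylsilyl member, 19.7 kcal/mol. The blind forecast of 2.0 kcal/mol for the gap by which the 4-fluorophenyl member would lie below the other, both barriers taken in electronic energy above the separated molecules at ωB97M-V/def2-TZVP//B3LYP-D3(BJ)/def2-SVP in the gas phase, came out 0.9 kcal/mol too large, which counts as a hit.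

In the calculation, the barrier in electronic energy above the separated molecules at ωB97M-V/def2-TZVP//B3LYP-D3(BJ)/def2-SVP in the gas phase of the 4-fluorophenyl member lies 1.1 kcal/mol below that of the trimethylsilyl member. For comparison, the barrier in electronic energy above the separated molecules at B3LYP-D3(BJ)/def2-SVP in the gas phase for the trimethylsilyl member, 13.6 kcal/mol, and that for the 4-fluorophenyl member, 14.1 kcal/mol, are about the same.

Now we look at each saddle point. The group stands on C8. The bond to ask about next is C8-C5. The bond orders are of Wiberg's kind, in the IAO basis, at B3LYP-D3(BJ)/def2-SVP. Side by side, the two members are about the same in the C8-C5 distance and the mean share of their change in bond order that the two forming bonds have made, all at the transition state. Inside the trimethylsilyl member, C8-C5 at the transition state of the trimethylsilyl member, 2.18 Å, is shorter than C9-C7, 2.44 Å. Inside the 4-fluorophenyl member, C9-C7 at the transition state of the 4-fluorophenyl member, 2.35 Å, is longer than C8-C5, 2.20 Å.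

That brings us to the bare methylene end and to C9-C7. C9-C7 at the transition state of the trimethylsilyl member, 2.44 Å, is longer than that bond at the transition state of the 4-fluorophenyl member, 2.35 Å. How evenly do the two forming bonds change? The synchronicity at the transition state of the 4-fluorophenyl member, 0.88, is larger than that at the transition state of the trimethylsilyl member, 0.80. Where on the path do these saddle points stand? The transition state is early in both members.

We turn to where the step ends. The reaction energy in electronic energy between the separate, relaxed molecules of the two sides at ωB97M-V/def2-TZVP//B3LYP-D3(BJ)/def2-SVP in the gas phase for the 4-fluorophenyl member, -64.6 kcal/mol, is higher than that for the trimethylsilyl member, -69.4 kcal/mol.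

And does the C9-C7 distance at the transition state go along with the barrier here?

In this pair the lower barrier in electronic energy above the separated molecules at ωB97M-V/def2-TZVP//B3LYP-D3(BJ)/def2-SVP in the gas phase goes with the shorter C9-C7 distance at the transition state.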